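Student: When people quote the barrier of this step, which number do they mean, and how can there be several?

Tutor: Start with the bonds in `O=C(C(F)(F)F)[C:2](C(=O)C(F)(F)F)=[S+:9][O-:1].CC(=O)[C:8]#[CH:7]>>CC(=O)[C:8]1=[CH:7][O:1][S:9][C:2]1(C(=O)C(F)(F)F)C(=O)C(F)(F)F`. C2-C8 and O1-C7 form. C2-S9, drawn double in the sulfine, drops to a single bond. C8-C7, drawn triple in the alkyne, stands double in the product. The two carbonyl groups that carry trifluoromethyl groups stay on C2, and the acetyl group stays on C8. In the transition state the reacting atoms form a ring of five atoms. As drawn, from left to right, this step is a 1,3-dipolar cycloaddition of a sulfine (a thiocarbonyl oxide) to an alkyne.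

So there is one saddle point to ask about. How high does it stand? In which kind of energy? Counted from where? Let us fix the convention: what follows is electronic energy at ωB97M-V/def2-TZVP on geometries from B3LYP-D3(BJ)/def2-SVP in the gas phase, with each barrier counted from the separated molecules, wherever nothing else is named. On that footing the step has a 19.3 kcal/mol barrier above the separated molecules, in electronic energy at ωB97M-V/def2-TZVP//B3LYP-D3(BJ)/def2-SVP in the gas phase.

Now walk along the kinds of energy, keeping the same saddle point and the same zero. The next entry is a 20.2 kcal/mol barrier above the separated molecules, in electronic energy with zero-point energy at ωB97M-V/def2-TZVP//B3LYP-D3(BJ)/def2-SVP in the gas phase. Then comes a 19.6 kcal/mol barrier above the separated molecules, in enthalpy at ωB97M-V/def2-TZVP//B3LYP-D3(BJ)/def2-SVP in the gas phase.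

The free energy of activation is the difference in Gibbs free energy between the transition state and the starting point of the count, and it is the quantity that enters a rate constant. For this step the calculation has a 34.9 kcal/mol barrier above the separated molecules, in free energy (harmonic, 1 atm) at ωB97M-V/def2-TZVP//B3LYP-D3(BJ)/def2-SVP in the gas phase. Change the treatment of the low modes, and the step shows a 35.0 kcal/mol barrier above the separated molecules, in free energy (low modes after Grimme, 1 atm) at ωB97M-V/def2-TZVP//B3LYP-D3(BJ)/def2-SVP in the gas phase. Change the standard state, and we reach a 33.0 kcal/mol barrier above the separated molecules, in free energy (harmonic, 1 M) at ωB97M-V/def2-TZVP//B3LYP-D3(BJ)/def2-SVP in the gas phase. With both changes in place, the value is a 33.1 kcal/mol barrier above the separated molecules, in free energy (low modes after Grimme, 1 M) at ωB97M-V/def2-TZVP//B3LYP-D3(BJ)/def2-SVP in the gas phase.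

There is a second choice to make, because the two molecules can first settle into a complex. How far apart do the two zeros lie? Counted from the complex of the two partners the barrier in electronic energy at B3LYP-D3(BJ)/def2-SVP in the gas phase is 13.2 kcal/mol higher than counted from the separated molecules. One caution: in a basis of this size each partner borrows the other's basis functions once the two are close, which lowers the complex and the transition state by a few kcal/mol against the separated molecules (basis-set superposition).

Now return to the convention we fixed, and change only the zero. The complex serves as the starting point here, and the step has a 27.6 kcal/mol barrier above the complex of the two partners, in electronic energy at ωB97M-V/def2-TZVP//B3LYP-D3(BJ)/def2-SVP in the gas phase. The same zero carries a 29.7 kcal/mol barrier above the complex of the two partners, in free energy (harmonic, 1 atm) at ωB97M-V/def2-TZVP//B3LYP-D3(BJ)/def2-SVP in the gas phase.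

And where does the step lead? The path ends with a -53.7 kcal/mol reaction energy between the minima at the two ends of the path, in electronic energy at ωB97M-V/def2-TZVP//B3LYP-D3(BJ)/def2-SVP in the gas phase. The geometry method shows a -60.8 kcal/mol reaction energy between the minima at the two ends of the path, in electronic energy at B3LYP-D3(BJ)/def2-SVP in the gas phase.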